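Look at the reactant `C=[N:8][C:4](=O)C[C:9](N)=[O:3]` beside the product `C=[N:8][C:9]1(N)C[C:4](=O)[O:3]1` and ask what a forecaster who sees nothing else would think first. The forecaster pictured an exchange around four atoms, C4, N8, C9 and O3, arranged as a puckered cycle at the saddle point. The forecaster reasoned that partial bonds bent into such a cycle should overlap poorly. The forecaster also thought that the reactant's groups would have no reason of their own to rearrange, and that the four-membered product ring should make the product side costly. From these two thoughts it reasoned that the barrier should be very high.

What can you read off the drawings yourself? C9-N8 forms. C4-O3 forms as well, and this new bond closes a ring of four atoms in the product: C9, the methylene carbon, C4 and O3. C4-N8 breaks. C9-O3, drawn double in the reactant, drops to a single bond. The reacting atoms form a ring of four at the saddle point.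

Where would the saddle point lie between the two sides? The forecaster argued that a costly product should give a transition state that looks like the product, so it expected a late one. And the two new bonds? The forecaster expected oxygen to close readily onto the carbonyl carbon, so that C4-O3 should be the tighter contact. The forecaster thought that N8 would have to let go of C4 while reaching C9, so that C9-N8 should be the more stretched of the two.

Now the geometry. The calculation gives 1.53 Å for C9-N8 and 2.14 Å for C4-O3 and 1.93 Å for C4-N8 at the transition state. Before you look at how far each bond has changed, one convention: the charges are IAO charges and the bond orders are of Wiberg's kind, in the IAO basis, at B3LYP-D3(BJ)/def2-SVP on the data set's geometries. On the two forming bonds: C9-N8 has made 78% of its change in bond order at the transition state, and C4-O3 has made 25% of its change in bond order. For the breaking bond, C4-N8 has made 63% of its change in bond order. The calculation also gives a C9-O3 bond order of 1.14. What about the overall position? Here on average the three forming and breaking bonds stand at 55% of their change in bond order, and the calculation assigns a synchronicity of 0.73 at the transition state.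

How high is the climb? A word on bookkeeping comes in here: barriers are counted from the reactant as the data set optimised it on its own; unless something else is named they are given in electronic energy, in the gas phase, at B3LYP-D3/TZVP. The energies are the RGD1 data set's own, at B3LYP-D3/TZVP; the set assigned the saddle point to this reaction with a trained classifier and reports no path followed from it at a DFT level; bond orders and charges are ours, at B3LYP-D3(BJ)/def2-SVP on the data set's geometries. The calculation gives a 75.9 kcal/mol barrier in electronic energy at B3LYP-D3/TZVP in the gas phase (above the reactant as the data set optimised it on its own). For the two sides it gives a reaction energy of 21.3 kcal/mol in electronic energy at B3LYP-D3/TZVP in the gas phase (between the molecules of the two sides, each as the data set optimised it on its own). For the way back it gives a 54.6 kcal/mol reverse barrier in electronic energy at B3LYP-D3/TZVP in the gas phase (above the product as the data set optimised it on its own).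

You can now take the guesses one at a time. On the height: the blind forecast of 57.0 kcal/mol for the barrier in electronic energy at B3LYP-D3/TZVP in the gas phase (above the reactant as the data set optimised it on its own) came out 18.9 kcal/mol too low. On the look of the saddle point: the blind forecast that the transition state would be late does not hold: the saddle point is central. On the new bond to nitrogen: the blind forecast of 2.00 Å for C9-N8 at the transition state came out 0.47 Å too long. On the new bond to oxygen: the forecast of 1.85 Å for C4-O3 came out 0.29 Å too short.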